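`C[C@@]12OC(=O)[C@]1([C@@H](O)C1CCCCC1)NC(=O)[C@@H]2C[CH:11]=[O:3].O=[C:1]([C@H]1CCC[N:4]1[C:8]1=[CH:10]COCC1)[OH:7]`

The question: how high is the barrier of the step below, and how does that number depend on the kind of energy quoted? The substrate holds a five-membered ring with an amide group in it, and an aldehyde group is joined to that ring through a methylene group. The aldehyde carbon is C11 and its oxygen is O3. In the pyranone proline enamine, C10 is the ring carbon double-bonded to C8, and C8 bears N4, the nitrogen of the proline ring. The acid group, with C1, O7 and H7, stands on the ring carbon next to N4. The step as drawn is `C[C@@]12OC(=O)[C@]1([C@@H](O)C1CCCCC1)NC(=O)[C@@H]2C[CH:11]=[O:3].O=[C:1]([C@H]1CCC[N:4]1[C:8]1=[CH:10]COCC1)[OH:7]>>C[C@@]12OC(=O)[C@]1([C@@H](O)C1CCCCC1)NC(=O)[C@@H]2C[C@@H:11]([OH:3])[C@@H:10]1COCC/[C:8]1=[N+:4]1\CCC[C@@H]1[C:1](=O)[O-:7]`. The drawing shows an addition of a proline enamine to an aldehyde. Comparing the two sides, C11-C10 forms, O3-H7 forms and H7-O7 breaks. C8-C10 drops to a single bond, N4-C8 rises to a double bond and C11-O3 drops to a single bond. In the product, N4 bears a formal positive charge, O7 bears a formal negative charge and C11 carries a hydroxyl group. How high is the saddle point of this step? How far does that figure move with the kind of energy? Where does the product lie? OrbMol v2, a neural network potential, gave the structures and energies.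

For the numbers, the measure is electronic energy in the gas phase, the zero the separated molecules, unless said otherwise. The calculation gives this step a 3.4 kcal/mol barrier, in electronic energy, above the separated molecules. Only one starting conformer was followed. One correction fitted to DFT is in the numbers, the saddle point lowered by three tenths of a kcal/mol.

Free energy is the next kind. In the treatment of low modes after Grimme, each vibration's entropy lies between that of a harmonic oscillator and that of a free rotor, closer to the rotor the softer the vibration, while zero-point energy and enthalpy stay harmonic. With this treatment the step has a 20.0 kcal/mol barrier, in free energy (Grimme, 1 atm), above the separated molecules. Free energy (low modes after Grimme, 1 atm) in place of electronic energy raises the barrier, counted from the separated molecules, by 16.6 kcal/mol. A change of standard state gives an 18.1 kcal/mol barrier, in free energy (Grimme, 1 M), above the separated molecules. Free energy (low modes after Grimme, 1 M) in place of electronic energy raises the barrier, counted from the separated molecules, by 14.7 kcal/mol.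

The step has a reaction energy of -1.6 kcal/mol, in electronic energy, between the minima at the two ends of the path. The potential imitates ωB97M-V/def2-TZVPD.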